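`CC(C)[C:7]#[N+:8][O-:1].CC[C:2]#[C:3]C>>CC[c:2]1[c:7](C(C)C)[n:8][o:1][c:3]1C`

`CC(C)[C:7]#[N+:8][O-:1].CS[C:2]#[C:3]C>>CS[c:2]1[c:7](C(C)C)[n:8][o:1][c:3]1C`

Read from left to right, both reactions drawn here are of one class: each is a 1,3-dipolar cycloaddition of a nitrile oxide to an alkyne.

Both reactions start from the same nitrile oxide, in which C7 carries an isopropyl group and is drawn triple-bonded to N8; N8 bears the formal positive charge and is bonded to O1, which bears the formal negative charge. The partner in each case is an alkyne with the triple bond between C2 and C3, and C3 carries a methyl group in both. Two bonds form in each reaction, C7-C2 and O1-C3, and the drawing shows none that breaks. C2-C3 and C7-N8, triple bonds on the left, are ring bonds on the right, and N8 stays joined to O1. The one group that is changed sits directly on C2, an atom that gains a bond: an ethyl group, attached through its methylene carbon, in the ethyl member, and a methylthio group, attached through sulfur, in the methylthio member. Each product is a neutral isoxazole, a five-membered ring running O1, N8, C7, C2, C3 and back to O1. Isopropyl on C7, methyl on C3 and the changed group on C2 remain in place on that ring.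

Both kinds of energy are computed on one set of geometries, optimised at B3LYP-D3(BJ)/def2-SVP, with the harmonic frequencies from there; which barrier is the lower is said only for gaps over 1.0 kcal/mol; every barrier below is computed at B3LYP-D3(BJ)/def2-SVP in the gas phase; a barrier means, for both members, the height above the separated molecules; the free energies are for 298.15 K, each molecule taken as an ideal gas at 1 atm; the free energy, unlike the electronic energy, counts that two separate molecules give up free motion to reach one saddle point.

For the ethyl member the barrier in electronic energy is 12.1 kcal/mol, for the methylthio member it is 8.9 kcal/mol: the methylthio member has the lower barrier, by 3.2 kcal/mol.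

In free energy the barrier is 27.7 kcal/mol for the ethyl member and 23.0 kcal/mol for the methylthio member, a gap of 4.7 kcal/mol with the methylthio member as the lower.

Going from electronic energy to free energy, the barrier of the ethyl member moves by +15.6 kcal/mol, that of the methylthio member by +14.1 kcal/mol; the methylthio member's barrier less the ethyl member's makes a gap of -3.2 kcal/mol before the change and of -4.7 kcal/mol after, a move of 1.5 kcal/mol.

Among 182 counted pairs that 139 reactions of the class form, by size, the median move is 12.2 kcal/mol for a barrier and 0.6 kcal/mol for a gap, and eight gaps of ten move by 1.2 kcal/mol or less; 99 of the pairs have a gap that is called in electronic energy: in free energy the order is kept in 81 of these, turned round in 1 and too close to call in 17; this pair is among those counted.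

When a further pair of the class is taken up, carry the gap over from electronic energy to free energy unchanged and allow 1.2 kcal/mol, which covers eight cases of ten; a single barrier is another matter: its median move, 12.2 kcal/mol, is at least twice the gap's, 0.6 kcal/mol; these numbers leave aside how near the harmonic treatment comes to the truth.

Here the gap moves by 1.5 kcal/mol, which is beyond the allowance of 1.2 kcal/mol; and the order stands: the lower barrier is the methylthio member's in electronic energy and in free energy.

How often such an estimate holds was counted on some computed cases of the class; for further cases it may hold less often.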